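The molecule is a four-membered cyclic ether, an oxetane, that carries a methoxy group on one ring carbon and a methyl group on the neighbouring ring carbon. The whole step as drawn is `C[O:2][C@H:8]1CO[C@H:7]1C>>C[O+:2]=[C-:8]CO[CH2:7]C`. The ring opens to a chain with an ethyl ether at one end and a carbon-oxygen unit with formal charges at the other. C8-C7 breaks, C8-H8 breaks, and C7-H8 forms.

In e, and in the order reactant end of the path, transition state, product end, the named atoms bear these IAO charges, at B3LYP-D3(BJ)/def2-SVP: O2 -0.38, -0.29, -0.23; C8 0.07, -0.08, -0.06; H8 0.10, 0.15, 0.12; C7 0.09, 0.04, -0.03.

C8 is the ring carbon that bears the methoxy group, and in the product it stands with a formal negative charge next to O2. In the calculation, on the way to the transition state C8 has become more negative by 0.15 e: the largest such shift among the named atoms.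

By the transition state the larger part of the shift in charge on the named atoms has taken place.

Bond by bond, the Wiberg order (IAO basis, at B3LYP-D3(BJ)/def2-SVP) at the reactant end of the path, the transition state, the product end: C7-H8 0.00, 0.28, 0.93; C8-H8 0.93, 0.65, 0.01; C8-C7 0.95, 0.51, 0.01; O2-C8 0.98, 1.18, 1.45.

C8-C7 is the ring bond between the two substituted carbons, and H8 is the hydrogen that starts on the methoxy-bearing carbon and ends on the methyl-bearing one. These three atoms make up the three-membered ring of the transition state, with O2-C8 outside it. As the computed orders show, at the transition state C8-C7, which breaks, has gone through 47% of its change in bond order, the most among the bonds that form or break, and C7-H8, which forms, through 30%, the least.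

Over the bonds that form or break (C7-H8, C8-H8 and C8-C7), and not over those that only change their order, the synchronicity at the transition state comes to 0.85; at 1 all of them would have gone through the same share of their change in bond order.

The Wiberg orders of an atom's own changing bonds, summed at the reactant end of the path, then at the transition state, then at the product end: C8 (C8-H8, C8-C7 and O2-C8): 2.86, 2.34, 1.47, with a value at the transition state that is neither its lowest nor its highest by as much as 0.10.

For the opening of the oxetane with the hydrogen passing from C8 to C7, the calculation gives a barrier in electronic energy above the minimum at the reactant end of the path at ωB97M-V/def2-TZVP//B3LYP-D3(BJ)/def2-SVP in the gas phase that comes to 73.7 kcal/mol.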